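I start with the azide `CS(=O)(=O)[N:4]=[N+:3]=[N-:2]`. A methylsulfonyl group sits on N4. N4 is joined to N3, and N2 stands at the end of the chain. Next I take `CS[C:8]#[CH:9]`. A methylthio group sits on C8, and C9 carries one hydrogen. Now I write the whole step: `CS(=O)(=O)[N:4]=[N+:3]=[N-:2].CS[C:8]#[CH:9]>>CS[c:8]1[n:2][n:3][n:4](S(C)(=O)=O)[cH:9]1`.

As drawn, from left to right, this step is a 1,3-dipolar cycloaddition of an azide to an alkyne.

I read the product atom by atom. Two bonds form: N4-C9 and N2-C8. The methylsulfonyl group stays on N4, and the methylthio group stays on C8. C9-C8 is drawn triple in the reactant and lies in the ring in the product. That ring has five members.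

How high is the barrier to this step? And how much does that number differ from level to level? I take the saddle point and the minima on both sides as optimised at B3LYP-D3(BJ)/def2-SVP. Every other level is a single point on those geometries. Here the level is B3LYP-D3(BJ)/def2-SVP in the gas phase, energies are told in electronic energy and a barrier is measured from the separated molecules, save where something else is named. My starting figure is a barrier of 12.9 kcal/mol at B3LYP-D3(BJ)/def2-SVP in the gas phase, in electronic energy, above the separated molecules. Now I go through the other levels, one at a time. The calculation gives a barrier of 19.0 kcal/mol at B3LYP/def2-SVP//B3LYP-D3(BJ)/def2-SVP in the gas phase, in electronic energy, above the separated molecules. Changing the basis set brings a barrier of 11.7 kcal/mol at B3LYP-D3(BJ)/6-31G(d)//B3LYP-D3(BJ)/def2-SVP in the gas phase, in electronic energy, above the separated molecules. Next comes a barrier of 16.2 kcal/mol at PBE0-D3(BJ)/def2-TZVP//B3LYP-D3(BJ)/def2-SVP in the gas phase, in electronic energy, above the separated molecules. Then I reach a barrier of 18.8 kcal/mol at ωB97M-V/def2-TZVP//B3LYP-D3(BJ)/def2-SVP in the gas phase, in electronic energy, above the separated molecules. The last entry is a barrier of 18.6 kcal/mol at ωB97X-D/6-311+G(d,p)//B3LYP-D3(BJ)/def2-SVP in the gas phase, in electronic energy, above the separated molecules.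

What separates the two ends of the step? The geometry's own level has a -67.4 kcal/mol reaction energy at B3LYP-D3(BJ)/def2-SVP in the gas phase, in electronic energy, between the separate, relaxed molecules of the two sides. Then I have a -61.2 kcal/mol reaction energy at B3LYP/def2-SVP//B3LYP-D3(BJ)/def2-SVP in the gas phase, in electronic energy, between the separate, relaxed molecules of the two sides. The other basis set brings a -68.3 kcal/mol reaction energy at B3LYP-D3(BJ)/6-31G(d)//B3LYP-D3(BJ)/def2-SVP in the gas phase, in electronic energy, between the separate, relaxed molecules of the two sides. Next stands a -68.5 kcal/mol reaction energy at PBE0-D3(BJ)/def2-TZVP//B3LYP-D3(BJ)/def2-SVP in the gas phase, in electronic energy, between the separate, relaxed molecules of the two sides. After that comes a -65.1 kcal/mol reaction energy at ωB97M-V/def2-TZVP//B3LYP-D3(BJ)/def2-SVP in the gas phase, in electronic energy, between the separate, relaxed molecules of the two sides. I close this list with a -67.5 kcal/mol reaction energy at ωB97X-D/6-311+G(d,p)//B3LYP-D3(BJ)/def2-SVP in the gas phase, in electronic energy, between the separate, relaxed molecules of the two sides.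

Now I set each barrier against the geometry's own level, in the same order. What does the dispersion term do? At B3LYP-D3(BJ)/def2-SVP, in electronic energy, the D3(BJ) dispersion term lowers the barrier, counted from the separated molecules, by 6.1 kcal/mol. On to the basis set. Going from B3LYP-D3(BJ)/def2-SVP to B3LYP-D3(BJ)/6-31G(d)//B3LYP-D3(BJ)/def2-SVP, in electronic energy in the gas phase, lowers the barrier, counted from the separated molecules, by 1.2 kcal/mol. I take the remaining three levels one by one. Going from B3LYP-D3(BJ)/def2-SVP to PBE0-D3(BJ)/def2-TZVP//B3LYP-D3(BJ)/def2-SVP, in electronic energy in the gas phase, raises the barrier, counted from the separated molecules, by 3.3 kcal/mol. Going from B3LYP-D3(BJ)/def2-SVP to ωB97M-V/def2-TZVP//B3LYP-D3(BJ)/def2-SVP, in electronic energy in the gas phase, raises the barrier, counted from the separated molecules, by 5.9 kcal/mol. Going from B3LYP-D3(BJ)/def2-SVP to ωB97X-D/6-311+G(d,p)//B3LYP-D3(BJ)/def2-SVP, in electronic energy in the gas phase, raises the barrier, counted from the separated molecules, by 5.7 kcal/mol.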